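In `CS/[CH:2]=[CH:9]/[CH:7]=[CH2:6].c1coc(C[CH:1]=[O:4])c1>>CS[C@H:2]1[CH:9]=[CH:7][CH2:6][C@@H:1](Cc2ccco2)[O:4]1`, a methylthio group stands on C2, the end of a chain of four carbons that runs through C9 and C7 to the methylene end C6. In the other molecule, C1 is an aldehyde carbon, double-bonded to O4, and one methylene separates it from a furan ring. Two bonds form, C6-C1 and C2-O4, so a ring of six atoms closes: C2, C9, C7, C6, C1 and O4. C1-O4, C9-C2 and C6-C7 each drop to a single bond, and C7-C9 rises to a double bond.

The step drawn here, read from left to right, is a hetero-Diels-Alder reaction of a diene with a heterodienophile.

What could be foreseen from these structures alone? The forecaster reasoned that the aldehyde is an ordinary aliphatic one with no activating group and no catalyst beside it. The forecaster expected the donor sulfur to lower the barrier somewhat from that of a simple carbonyl. The reaction should release energy as two sigma bonds replace two pi bonds. The forecaster thought that the strong carbonyl pi bond and the lost conjugation of sulfur with the diene would trim that release.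

Before any number can be trusted, its meaning has to be fixed. What follows is electronic energy at ωB97M-V/def2-TZVP on geometries from B3LYP-D3(BJ)/def2-SVP in the gas phase, with each barrier counted from the separated molecules, wherever nothing else is named. How high is the saddle point, then? The step needs a barrier that comes to 17.6 kcal/mol in electronic energy above the separated molecules at ωB97M-V/def2-TZVP//B3LYP-D3(BJ)/def2-SVP in the gas phase. The blind forecast of 28.0 kcal/mol for the barrier in electronic energy above the separated molecules at ωB97M-V/def2-TZVP//B3LYP-D3(BJ)/def2-SVP in the gas phase turned out 10.4 kcal/mol too high.

Is that the barrier, or only one kind of it? Once zero-point energy enters, the step faces a barrier that comes to 20.2 kcal/mol in electronic energy with zero-point energy above the separated molecules at ωB97M-V/def2-TZVP//B3LYP-D3(BJ)/def2-SVP in the gas phase. Enthalpy is the next question. The enthalpy of activation is the enthalpy difference between the saddle point and the starting point, with zero-point energy, thermal energy and the pressure-volume term included in each. Here the step has a barrier that comes to 19.0 kcal/mol in enthalpy above the separated molecules at ωB97M-V/def2-TZVP//B3LYP-D3(BJ)/def2-SVP in the gas phase.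

What about free energy? The count reaches a barrier that comes to 35.0 kcal/mol in free energy (harmonic, 1 atm) above the separated molecules at ωB97M-V/def2-TZVP//B3LYP-D3(BJ)/def2-SVP in the gas phase. Does the treatment of the low modes matter? Handled that way, the step has a barrier that comes to 35.2 kcal/mol in free energy (low modes after Grimme, 1 atm) above the separated molecules at ωB97M-V/def2-TZVP//B3LYP-D3(BJ)/def2-SVP in the gas phase. The standard state is one further choice. One setting brings a barrier that comes to 33.1 kcal/mol in free energy (harmonic, 1 M) above the separated molecules at ωB97M-V/def2-TZVP//B3LYP-D3(BJ)/def2-SVP in the gas phase. Its counterpart brings a barrier that comes to 33.3 kcal/mol in free energy (low modes after Grimme, 1 M) above the separated molecules at ωB97M-V/def2-TZVP//B3LYP-D3(BJ)/def2-SVP in the gas phase.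

From where should the count start? The two partners also form a complex, and that is a second zero. Counted from it, the step has a barrier that comes to 22.0 kcal/mol in electronic energy above the complex of the two partners at ωB97M-V/def2-TZVP//B3LYP-D3(BJ)/def2-SVP in the gas phase. The free-energy count from that zero shows a barrier that comes to 27.3 kcal/mol in free energy (harmonic, 1 atm) above the complex of the two partners at ωB97M-V/def2-TZVP//B3LYP-D3(BJ)/def2-SVP in the gas phase.

Where does the step lead? The path ends with a -22.1 kcal/mol reaction energy in electronic energy between the minima at the two ends of the path at ωB97M-V/def2-TZVP//B3LYP-D3(BJ)/def2-SVP in the gas phase. The calculation also has a -19.8 kcal/mol reaction energy in electronic energy between the minima at the two ends of the path at B3LYP-D3(BJ)/def2-SVP in the gas phase. The two sides show a -29.0 kcal/mol reaction energy in electronic energy between the separate, relaxed molecules of the two sides at ωB97M-V/def2-TZVP//B3LYP-D3(BJ)/def2-SVP in the gas phase. The blind forecast of -15.0 kcal/mol for the reaction energy in electronic energy between the separate, relaxed molecules of the two sides at ωB97M-V/def2-TZVP//B3LYP-D3(BJ)/def2-SVP in the gas phase turned out 14.0 kcal/mol too high.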